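The forecaster had before it the drawn structures, the list of bonds that change, and the statement of what was asked; it had no geometry and no energy of any stationary point. The structures are these: the reactant `C[C@H:8]([NH2:7])[C@H:6](N)[C:2](=O)O` carries an amino group N7 on C8 and a carboxyl group, with carbon C2, on the neighbouring C6. The products are the enamine `C/[CH:8]=[CH:6]/N` and carbamic acid, `O=[C:2](O)[NH2:7]`. To get from one side to the other, C2-N7 forms, C6-C2 breaks and C8-N7 breaks, and the drawn structures show a double bond between C6 and C8 on the product side. The four reacting atoms N7, C8, C6 and C2 make up a ring of four atoms.

From that ring the forecaster reasoned toward the barrier. It reasoned that a ring of four reacting atoms would allow only poor overlap for bond making and bond breaking at once, and that the ring angles would be compressed. The forecaster judged that the substituents would give some relief. It thought that the carboxyl carbon should accept the incoming nitrogen with the help of its carbonyl oxygen, and that the amino group remaining on C6 should support the developing double bond. The forecaster concluded that the cost would stay high all the same. For the geometry, the forecaster expected the new bond from nitrogen to the carboxyl carbon to be still long at the saddle point, and it expected the breaking carbon-carbon bond to be clearly stretched. The forecaster held that making and breaking would have progressed to a like degree, so that the transition state should lie in the middle of the path.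

The calculation can now be set beside this, geometry to begin with. According to the calculation, the path runs in one stage. The saddle point located shows 1.53 Å for C2-N7 and 1.82 Å for C6-C2 and 2.04 Å for C8-N7 at the transition state. For reference, the calculation gives C6-C2 measuring 1.53 Å at the reactant end of the path and C8-N7 measuring 1.46 Å. A convention is needed for the electronic description: by bond order is meant the Wiberg bond order in the IAO basis, by charge the IAO charge, at B3LYP-D3(BJ)/def2-SVP. On that footing, C2-N7 has covered 68% of the way to its product bond order at the transition state, and C6-C2 has covered 41% of the way to its product bond order. For the third bond, C8-N7 has covered 62% of the way to its product bond order. The calculation further finds that on average the three forming and breaking bonds stand at 57% of their change in bond order, with a synchronicity of 0.86 at the transition state.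

The energies need their own convention: barriers are counted from the minimum at the reactant end of the path; unless something else is named they are given in electronic energy, in the gas phase, at ωB97M-V/def2-TZVP//B3LYP-D3(BJ)/def2-SVP. The calculation gives a barrier of 65.9 kcal/mol in electronic energy above the minimum at the reactant end of the path at ωB97M-V/def2-TZVP//B3LYP-D3(BJ)/def2-SVP in the gas phase. How this depends on the functional can be stated for three levels: the same saddle point gives a barrier in electronic energy above the minimum at the reactant end of the path in the gas phase of 62.6 kcal/mol at B3LYP-D3(BJ)/def2-SVP, 66.6 kcal/mol at M06-2X/def2-TZVP and 65.9 kcal/mol at ωB97M-V/def2-TZVP. Across the whole step the calculation gives a reaction energy of -0.7 kcal/mol in electronic energy between the minima at the two ends of the path at ωB97M-V/def2-TZVP//B3LYP-D3(BJ)/def2-SVP in the gas phase.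

The verdicts can be taken item by item. On the energy, the blind forecast of 68.0 kcal/mol for the barrier in electronic energy above the minimum at the reactant end of the path at ωB97M-V/def2-TZVP//B3LYP-D3(BJ)/def2-SVP in the gas phase came out 2.1 kcal/mol too high. On the forming bond, the blind forecast of 1.95 Å for C2-N7 at the transition state came out 0.42 Å too long. On the breaking carbon-carbon bond, the forecast of 2.10 Å for C6-C2 came out 0.28 Å too long. On the place of the saddle point along the path, the blind forecast that the transition state would be central holds: the transition state is central.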